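At the reactant end of the path the two partners stand as drawn, and the step reads `C/[N+:7]([CH2-:5])=[CH:2]/C.C[CH:9]=[CH2:3]>>C[N:7]1[CH2:5][CH2:3][C@H:9](C)[C@H:2]1C`. As drawn, from left to right, this step is a 1,3-dipolar cycloaddition of an azomethine ylide to an alkene. In the azomethine ylide, N7 carries the positive formal charge and a methyl group, C5 is a methylene end with the negative formal charge, and C2, joined to N7 by a double bond, bears a methyl group. In the alkene, a double bond links C9, which bears a methyl group, to the terminal methylene carbon C3. Two bonds form: C2-C9 joins one end of the ylide to the substituted alkene carbon, and C5-C3 joins the other end to the terminal carbon. C9-C3 drops to a single bond, and C2-N7 drops to a single bond. The product holds a five-membered ring of one nitrogen and four carbon atoms. Methyl groups stand on N7, C2 and C9 there. The path followed here passes through the endo transition state, with the methyl group on C9 as the reference group, and the reacting atoms form a ring of five atoms there.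

Energies are given in electronic energy at B3LYP-D3(BJ)/def2-SVP in the gas phase and a barrier is counted from the complex of the two partners, unless something else is named. Here by bond order is meant the Wiberg bond order in the IAO basis. The pairs to watch are C2 with C9 and C5 with C3: once 1% of the stretch of the path in which the bonds change lies behind, the electronic energy at B3LYP-D3(BJ)/def2-SVP in the gas phase has come to 1.7 kcal/mol above the complex of the two partners; C2-C9 measures 2.79 Å (bond order 0.08), C5-C3 measures 2.86 Å (0.08). Where does the transition state lie? The transition state lies at 34% of the stretch of the path in which the bonds change. How high does it stand? The calculation places there a barrier that comes to 5.1 kcal/mol in electronic energy above the complex of the two partners at B3LYP-D3(BJ)/def2-SVP in the gas phase. Beside it stands a barrier that comes to 6.9 kcal/mol in electronic energy above the complex of the two partners at ωB97M-V/def2-TZVP//B3LYP-D3(BJ)/def2-SVP in the gas phase. How far have the bond changes come at this point? Judged by how far the bond changes have come at the transition state, 26% on average (under 40% early, over 60% late), the transition state is early; the per cent of the stretch says where it lies on the way, which is another measure. Which of the two new bonds has come further at the transition state? C5-C3 and C2-C9 are about equally far along at the transition state. And do C2-C9 and C5-C3 change together along the path, or one after the other? Along the path C5-C3 and C2-C9 change together. The path runs in one stage.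

C5-C3 and C2-C9 are the bonds to read again toward the close of the stretch: once 99% of the stretch of the path in which the bonds change lies behind, the electronic energy at B3LYP-D3(BJ)/def2-SVP in the gas phase has come to 48.2 kcal/mol below the complex of the two partners; C2-C9 measures 1.66 Å (bond order 0.93), C5-C3 measures 1.67 Å (0.95). The point at 99% of that stretch is not the path's end: its energy stands 13.2 kcal/mol above the minimum at the product end of the path. For the whole step the calculation gives a reaction energy that comes to -61.4 kcal/mol in electronic energy between the minima at the two ends of the path at B3LYP-D3(BJ)/def2-SVP in the gas phase.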